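`C[C:7]#[N+:8][N-:9]c1ccccc1.C[C:3]#[CH:4]>>C[c:7]1[n:8][n:9](-c2ccccc2)[c:3](C)[cH:4]1`

`C[C:7]#[N+:8][N-:9]c1ccccc1.CS[C:3]#[CH:4]>>CS[c:3]1[n:9](-c2ccccc2)[n:8][c:7](C)[cH:4]1`

Each of the two reactions drawn here, read from left to right, is a 1,3-dipolar cycloaddition of a nitrile imine to an alkyne.

The same nitrile imine enters the methyl member and the methylthio member: a chain of three atoms, C7, N8 and N9, with a methyl group on C7 and a phenyl ring on N9. As drawn, C7 and N8 share a triple bond, N8 carries a positive formal charge and N9 a negative one. The partner in each reaction is a terminal alkyne, with C3 triple-bonded to C4 and one hydrogen on C4. Two new bonds form in each reaction, C7-C4 and N9-C3, joining the ends of the chain to the two alkyne carbons. No bond breaks; C7-N8 and C4-C3 both remain as bonds of the new ring. The one group that is changed sits on C3: a methyl group in the methyl member, a methylthio group, attached through sulfur, in the methylthio member. It is bonded directly to a reacting atom, the alkyne carbon that takes up the new bond to N9. The product of each reaction is a pyrazole, a five-membered ring with two adjacent nitrogen atoms. In this ring C7 keeps its methyl group, N9 its phenyl ring, C4 its hydrogen and C3 the changed group, which stands next to N9.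

The numbers compared are electronic energies in the gas phase; the geometries come from B3LYP-D3(BJ)/def2-SVP for both levels; two barriers that lie 1.0 kcal/mol or less apart count as too close to call; the zero of both barriers is the separated molecules.

The barriers at M06-2X/def2-TZVP are 8.8 kcal/mol for the methyl member and 6.9 kcal/mol for the methylthio member; the gap is 1.9 kcal/mol, and the lower barrier is the methylthio member's.

At ωB97M-V/def2-TZVP the barrier is 7.2 kcal/mol for the methyl member and 5.3 kcal/mol for the methylthio member, a gap of 1.9 kcal/mol with the methylthio member as the lower.

Going from M06-2X/def2-TZVP to ωB97M-V/def2-TZVP, the barrier of the methyl member moves by -1.6 kcal/mol, that of the methylthio member by -1.6 kcal/mol; the gap, the methylthio member's barrier less the methyl member's, stays at -1.9 kcal/mol: unchanged to the tenth.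

With 134 pairs of 152 reactions of this class counted, the same change of level moves a barrier by 1.5 kcal/mol in the median and a pair's gap by 0.2 kcal/mol, sizes without sign; eight of ten gaps move by 0.5 kcal/mol or less; of the 79 pairs whose gap is called at M06-2X/def2-TZVP, the order at ωB97M-V/def2-TZVP is the same in 73, the reverse in none and too close to call in 6; this pair is among those counted.

Turning to a further pair of the class, the gap at ωB97M-V/def2-TZVP is usually found within 0.5 kcal/mol of the gap at M06-2X/def2-TZVP; a barrier by itself moves by 1.5 kcal/mol in the median, at least twice as far as a gap (0.2 kcal/mol); these numbers are on the change of level alone, not on how true either level is.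

This pair's own move of the gap, 0.0 kcal/mol, lies within the 0.5 kcal/mol that covers eight cases of ten; the pair's order holds: the methylthio member has the lower barrier at M06-2X/def2-TZVP and at ωB97M-V/def2-TZVP.

How often such an estimate holds was counted on some computed cases of the class; for further cases it may hold less often.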